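`C[Si](C)(C)/[C:9]([CH3:5])=[CH:8]/[CH:6]=[CH:4]\C=C\Cl`

A trimethylsilyl group sits on C9, and C9 also carries the methyl carbon C5, which holds H5. At the other end of the chain, C4 bears a chlorovinyl group. The step as drawn is `C[Si](C)(C)/[C:9]([CH3:5])=[CH:8]/[CH:6]=[CH:4]\C=C\Cl>>C[Si](C)(C)[C:9](=[CH2:5])/[CH:8]=[CH:6]\[CH2:4]/C=C/Cl`.

The step drawn here, read from left to right, is a [1,5]-sigmatropic hydrogen shift.

Which bonds change? H5-C5 breaks and H5-C4 forms. C5-C9 and C8-C6 each rise to a double bond, while C9-C8 and C6-C4 each drop to a single bond.

What should one look for before any energy is known? The forecaster reasoned that the breaking carbon-hydrogen bond would be only partly repaid by the forming one. The forecaster expected a slight effect from the silyl group, which it judged neither a strong donor nor a strong acceptor. The chlorovinyl group might stabilise the saddle point marginally by delocalising charge or radical character at C4. The step itself should be uphill. The forecaster reasoned that C4 would become a saturated methylene between the chlorovinyl double bond and the new silyl diene. That loss of conjugation should cost energy, and the less substituted silyl alkene should add to the cost.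

How high is the climb? Energies are given in electronic energy at ωB97M-V/def2-TZVP//B3LYP-D3(BJ)/def2-SVP in the gas phase, unless something else is named, and a barrier is counted from the reactant at its lowest located minimum. The calculation gives a 42.7 kcal/mol barrier in electronic energy above the reactant at its lowest located minimum at ωB97M-V/def2-TZVP//B3LYP-D3(BJ)/def2-SVP in the gas phase. The blind forecast of 36.0 kcal/mol for the barrier in electronic energy above the reactant at its lowest located minimum at ωB97M-V/def2-TZVP//B3LYP-D3(BJ)/def2-SVP in the gas phase was 6.7 kcal/mol too low.

What happens to that figure when the saddle point stays put and only the kind of energy changes? Zero-point energy comes first, with a 39.6 kcal/mol barrier in electronic energy with zero-point energy above the reactant at its lowest located minimum at ωB97M-V/def2-TZVP//B3LYP-D3(BJ)/def2-SVP in the gas phase. Beside it stands a shift: going from electronic energy to electronic energy with zero-point energy at B3LYP-D3(BJ)/def2-SVP in the gas phase lowers the barrier, counted from the reactant at its lowest located minimum, by 3.1 kcal/mol.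

The enthalpy of activation is the heat content of the saddle point minus that of the reactant, with vibrations and thermal motion included. For this step the enthalpy figure is a 38.8 kcal/mol barrier in enthalpy above the reactant at its lowest located minimum at ωB97M-V/def2-TZVP//B3LYP-D3(BJ)/def2-SVP in the gas phase. Likewise, going from electronic energy to enthalpy at B3LYP-D3(BJ)/def2-SVP in the gas phase lowers the barrier, counted from the reactant at its lowest located minimum, by 3.9 kcal/mol.

Free energy comes next, as a 41.0 kcal/mol barrier in free energy (harmonic, 1 atm) above the reactant at its lowest located minimum at ωB97M-V/def2-TZVP//B3LYP-D3(BJ)/def2-SVP in the gas phase. The matching shift is this: going from electronic energy to free energy (harmonic, 1 atm) at B3LYP-D3(BJ)/def2-SVP in the gas phase lowers the barrier, counted from the reactant at its lowest located minimum, by 1.7 kcal/mol. The treatment of low modes brings a 40.6 kcal/mol barrier in free energy (low modes after Grimme, 1 atm) above the reactant at its lowest located minimum at ωB97M-V/def2-TZVP//B3LYP-D3(BJ)/def2-SVP in the gas phase. Here too a shift stands beside it: going from electronic energy to free energy (low modes after Grimme, 1 atm) at B3LYP-D3(BJ)/def2-SVP in the gas phase lowers the barrier, counted from the reactant at its lowest located minimum, by 2.1 kcal/mol. The other standard state comes to a 41.0 kcal/mol barrier in free energy (harmonic, 1 M) above the reactant at its lowest located minimum at ωB97M-V/def2-TZVP//B3LYP-D3(BJ)/def2-SVP in the gas phase. With the low-mode treatment it comes to a 40.6 kcal/mol barrier in free energy (low modes after Grimme, 1 M) above the reactant at its lowest located minimum at ωB97M-V/def2-TZVP//B3LYP-D3(BJ)/def2-SVP in the gas phase.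

What do other levels make of the same geometries? With the saddle point and the minima on both sides kept as optimised at B3LYP-D3(BJ)/def2-SVP, the barrier in electronic energy above the reactant at its lowest located minimum in the gas phase comes to 41.1 kcal/mol at B3LYP-D3(BJ)/def2-SVP, 42.3 kcal/mol at B3LYP-D3(BJ)/def2-TZVP, 39.9 kcal/mol at PBE0-D3(BJ)/def2-TZVP, 41.6 kcal/mol at ωB97X-D/def2-SVP and 42.7 kcal/mol at ωB97M-V/def2-TZVP. Three shifts start from the level used for the geometry. In electronic energy in the gas phase, the change from B3LYP-D3(BJ)/def2-SVP to B3LYP-D3(BJ)/def2-TZVP//B3LYP-D3(BJ)/def2-SVP raises the barrier, counted from the reactant at its lowest located minimum, by 1.2 kcal/mol. In electronic energy in the gas phase, the change from B3LYP-D3(BJ)/def2-SVP to PBE0-D3(BJ)/def2-TZVP//B3LYP-D3(BJ)/def2-SVP lowers the barrier, counted from the reactant at its lowest located minimum, by 1.2 kcal/mol. In electronic energy in the gas phase, the change from B3LYP-D3(BJ)/def2-SVP to ωB97X-D/def2-SVP//B3LYP-D3(BJ)/def2-SVP moves the barrier, counted from the reactant at its lowest located minimum, by 0.5 kcal/mol, which counts as about the same.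

Where does the step lead? The path ends with a reaction energy of 1.6 kcal/mol in electronic energy between the minima at the two ends of the path at ωB97M-V/def2-TZVP//B3LYP-D3(BJ)/def2-SVP in the gas phase. The same path also carries a reaction energy of 4.7 kcal/mol in electronic energy between the minima at the two ends of the path at B3LYP-D3(BJ)/def2-SVP in the gas phase. The two sides stand apart at a reaction energy of 6.1 kcal/mol in electronic energy between the separate, relaxed molecules of the two sides at ωB97M-V/def2-TZVP//B3LYP-D3(BJ)/def2-SVP in the gas phase. The blind forecast of 6.0 kcal/mol for the reaction energy in electronic energy between the separate, relaxed molecules of the two sides at ωB97M-V/def2-TZVP//B3LYP-D3(BJ)/def2-SVP in the gas phase was 0.1 kcal/mol too low, which counts as a hit.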